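On seeing `[H]/[N:1]=[CH:4]/[CH:2](N)[N:3]([NH2:8])N=C`, the forecaster thought of a hydrogen shift around a ring of six reacting atoms. What the drawn structures ask for can be read off directly. The chain runs from the imine nitrogen N1 through C4 and C2 to N3 and N8, and N8 carries H8. N1-H8 forms. H8-N8 breaks, and C2-N3 breaks as well. The molecule falls apart into `[H]/[N:8]=[N:3]/N=C` and `N/[CH:2]=[CH:4]\[NH2:1]`. In the drawn products C2-C4 rises to a double bond, N3-N8 rises to a double bond, and N1-C4 drops to a single bond.

The forecaster reasoned that the lone pairs on the hydrazine nitrogens should be well placed to build up the new multiple bond while the carbon-nitrogen bond stretches. It reasoned that the amino group on C2 would feed the developing carbon-carbon double bond and would steady any positive character on that carbon during cleavage. The imine nitrogen was thought to be a good basic site for the hydrogen, and the forecaster judged the hydrazine end a willing giver of it, so that the shift should be easy. The forecaster argued that these aids should bring the barrier beneath that of a plain hydrocarbon fragmentation of the same type. Conjugation in both fragments was expected to supply some driving force, which the forecaster thought would pull the saddle point toward a balanced, central position. The hydrogen was expected to stand roughly midway between its two nitrogens there, and the breaking carbon-nitrogen bond was expected to be stretched yet still clearly in contact.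

The geometry comes next, beginning with the hydrogen. In the optimised reactant minimum there is an H8-N8 distance of 1.03 Å at the reactant end of the path. The saddle point shows an H8-N8 distance of 1.19 Å at the transition state, and on the accepting side an N1-H8 distance of 1.44 Å. The forecast of 1.35 Å for N1-H8 came out 0.09 Å too short, which counts as a hit. Once the transfer is complete the calculation finds an N1-H8 distance of 1.02 Å at the product end of the path.

The heavy-atom bond that must go is C2-N3. The starting structure has a C2-N3 distance of 1.48 Å at the reactant end of the path. The located saddle point has a C2-N3 distance of 2.54 Å at the transition state. On this length, the forecast of 2.05 Å for C2-N3 came out 0.49 Å too short.

How the three bonds share the motion can be asked of the vibration and of the bond orders. The saddle point carries a single imaginary frequency of 796i cm-1. In that mode, of the stretching of the three forming and breaking bonds in the imaginary mode, N1-H8 makes up 64%, and of the stretching of the three forming and breaking bonds in the imaginary mode, C2-N3 makes up 0%. A word on definitions is needed here: the charges are IAO charges and the bond orders are of Wiberg's kind, in the IAO basis, at B3LYP-D3(BJ)/def2-SVP. Among the orders, the bond order of C2-N3 at the transition state, 0.17, is smaller than that of H8-N8, 0.58. In terms of progress, C2-N3 has covered 82% of the way to its product bond order at the transition state, whereas N1-H8 has covered 37% of the way to its product bond order. The hydrogen's old bond is the remaining one, and H8-N8 has covered 38% of the way to its product bond order. Over the whole path along the path C2-N3 changes before N1-H8, and along the path H8-N8 and N1-H8 change together. The bonds that only change their order can be read in the same way: the computed structure has a bond order of 1.42 for N3-N8 at the transition state, a bond order of 1.41 for C2-C4 and a bond order of 1.41 for N1-C4. The overall measure is a synchronicity of 0.72 at the transition state. For the position of the saddle point the average is what counts: on average the three forming and breaking bonds stand at 52% of their change in bond order at the transition state. The blind forecast that the transition state would be central holds: this is a central transition state.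

The energies remain, and their convention is fixed beforehand: unless something else is named, an energy here is an electronic energy at ωB97M-V/def2-TZVP on geometries from B3LYP-D3(BJ)/def2-SVP in the gas phase, and a barrier is counted from the minimum at the reactant end of the path. Between the two ends of the path the calculation gives a reaction energy of 4.1 kcal/mol in electronic energy between the minima at the two ends of the path at ωB97M-V/def2-TZVP//B3LYP-D3(BJ)/def2-SVP in the gas phase. The climb to the saddle point is a barrier in electronic energy above the minimum at the reactant end of the path at ωB97M-V/def2-TZVP//B3LYP-D3(BJ)/def2-SVP in the gas phase that comes to 34.0 kcal/mol. As to its height, the blind forecast of 32.0 kcal/mol for the barrier in electronic energy above the minimum at the reactant end of the path at ωB97M-V/def2-TZVP//B3LYP-D3(BJ)/def2-SVP in the gas phase came out 2.0 kcal/mol too low, which counts as a hit.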